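`C[C:1](C)=[O+:6][O-:8].O=[N+]([O-])c1cccc(C[NH2:7])c1`

Three bonds are at stake in this step, C1-N7, O8-H7 and N7-H7: `C[C:1](C)=[O+:6][O-:8].O=[N+]([O-])c1cccc(C[NH2:7])c1>>C[C:1](C)([O:6][OH:8])[NH:7]Cc1cccc([N+](=O)[O-])c1`. As drawn, from left to right, this step is an addition of an N-H bond across a carbonyl oxide. The left side holds two molecules. In the carbonyl oxide the reacting atoms are C1, O6 and O8: C1 carries two methyl groups and is double-bonded to O6, which bears a formal positive charge, and O8 is the terminal oxygen, singly bonded to O6 and bearing a formal negative charge. The second molecule is a benzene ring with two substituents meta to each other, a nitro group and an aminomethyl group. Its nitrogen, N7, carries the benzylic methylene and two hydrogens, one of them named H7. The right side holds one molecule, with every atom of both partners. C1-N7 forms, joining the amine nitrogen to the carbon of the carbonyl oxide. H7 passes from N7 to O8: N7-H7 breaks and O8-H7 forms. C1-O6 drops to a single bond, and the formal charges on O6 and O8 are gone. In the product, C1 is bonded to two methyl groups, O6 and N7, and bears no hydrogen. N7 is bonded to C1, the benzylic methylene and one remaining hydrogen. O6 links C1 to O8, and O8 ends the chain as a hydroperoxy group with the former H7. One set of geometries, optimised at B3LYP-D3(BJ)/def2-SVP, serves both levels; the energies are electronic, in the gas phase; a reaction energy is the difference between the separate, relaxed molecules of the two sides. From M06-2X/def2-TZVP to ωB97M-V/def2-TZVP this step's reaction energy goes from -44.3 kcal/mol to -43.5 kcal/mol: the reaction energy shifts by +0.8 kcal/mol. Among the 41 steps counted for this class, the median shift is +0.9 kcal/mol and eight of ten fall between +0.4 kcal/mol and +1.6 kcal/mol; this step, one of those counted, lies inside that span. On a further step of the class, add 0.9 kcal/mol to the value at M06-2X/def2-TZVP, and the result estimates that step's reaction energy at ωB97M-V/def2-TZVP, allowing 0.7 kcal/mol (how far that span reaches from its median); the margin tells how well the one level can stand in for the other in this class, not how accurate either is; 0.7 kcal/mol of margin on a median of 0.9 kcal/mol is more than half: what carries to a further step is the direction of the shift more than its size. This step by the rule: -44.3 kcal/mol plus 0.9 kcal/mol comes to -43.4 kcal/mol, against -43.5 kcal/mol at ωB97M-V/def2-TZVP, a gap of 0.1 kcal/mol, inside the margin; taken over unchanged, the value at M06-2X/def2-TZVP would lie 0.8 kcal/mol from the one at ωB97M-V/def2-TZVP.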